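`C[C:2](=[O:8])/[CH:5]=[CH:9]/C(F)(F)F.CO/[CH:7]=[CH:3]/C`

Two bonds have to be made on this board, C9-C3 and O8-C7, and we write the step out in full: `C[C:2](=[O:8])/[CH:5]=[CH:9]/C(F)(F)F.CO/[CH:7]=[CH:3]/C>>CO[C@H:7]1[O:8][C:2](C)=[CH:5][C@@H:9](C(F)(F)F)[C@@H:3]1C`. On the left stands `C[C:2](=[O:8])/[CH:5]=[CH:9]/C(F)(F)F`. In this molecule C2 carries a methyl group and is doubly bonded to O8, C2 is joined to C5, and C5 is doubly bonded to C9, which carries the trifluoromethyl group. The other molecule is `C/[CH:3]=[CH:7]/OC`, in which C7 carries the methoxy group and is doubly bonded to C3, which carries a methyl group. As drawn, from left to right, this step is a hetero-Diels-Alder reaction of a heterodiene with an alkene. The donor group on the alkene sits under the heterodiene's two inner atoms, and the group on the alkene's other carbon points away from them.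

We read the remaining changes off the drawing. C2-O8 drops to a single bond, C9-C5 drops to a single bond, and C3-C7 drops to a single bond. C5-C2 rises to a double bond. The drawn product has a ring of six atoms: C7, O8, C2, C5, C9 and C3.

We have one saddle point to discuss. The reacting atoms form a ring of six atoms in it, and its shape is exo, with methyl as the reference group. This saddle point and the minima on both sides were optimised at B3LYP-D3(BJ)/def2-SVP, in the gas phase, and every other level we use is a single point on those geometries. Two questions are open. How high does the saddle point stand above the separated molecules? And how far does that number differ from level to level?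

One convention for the board: unless the sentence names something else, read every energy as electronic energy at B3LYP-D3(BJ)/def2-SVP in the gas phase and every barrier as measured from the separated molecules. The climb to the saddle point comes out as a 9.5 kcal/mol barrier in electronic energy above the separated molecules at B3LYP-D3(BJ)/def2-SVP in the gas phase. For the whole step the calculation has a reaction energy that comes to -36.9 kcal/mol in electronic energy between the separate, relaxed molecules of the two sides at B3LYP-D3(BJ)/def2-SVP in the gas phase.

Now we keep the functional and change only the basis set. What does the climb come to now? On the same geometries we get a 9.7 kcal/mol barrier in electronic energy above the separated molecules at B3LYP-D3(BJ)/6-31G(d)//B3LYP-D3(BJ)/def2-SVP in the gas phase. The whole step carries a reaction energy that comes to -35.5 kcal/mol in electronic energy between the separate, relaxed molecules of the two sides at B3LYP-D3(BJ)/6-31G(d)//B3LYP-D3(BJ)/def2-SVP in the gas phase. In electronic energy in the gas phase, the change from B3LYP-D3(BJ)/def2-SVP to B3LYP-D3(BJ)/6-31G(d)//B3LYP-D3(BJ)/def2-SVP moves the barrier, counted from the separated molecules, by 0.2 kcal/mol: the two values count as about the same.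

Next both the functional and the basis set are new. What number belongs to the same saddle point? On those geometries the calculation yields a 12.0 kcal/mol barrier in electronic energy above the separated molecules at PBE0-D3(BJ)/def2-TZVP//B3LYP-D3(BJ)/def2-SVP in the gas phase. For the whole step we write down a reaction energy that comes to -38.5 kcal/mol in electronic energy between the separate, relaxed molecules of the two sides at PBE0-D3(BJ)/def2-TZVP//B3LYP-D3(BJ)/def2-SVP in the gas phase. In electronic energy in the gas phase, the change from B3LYP-D3(BJ)/def2-SVP to PBE0-D3(BJ)/def2-TZVP//B3LYP-D3(BJ)/def2-SVP raises the barrier, counted from the separated molecules, by 2.5 kcal/mol.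

One level remains. How high is the saddle point there? On the same geometries we write down a 17.6 kcal/mol barrier in electronic energy above the separated molecules at ωB97X-D/def2-TZVP//B3LYP-D3(BJ)/def2-SVP in the gas phase. The whole step stands at a reaction energy that comes to -34.1 kcal/mol in electronic energy between the separate, relaxed molecules of the two sides at ωB97X-D/def2-TZVP//B3LYP-D3(BJ)/def2-SVP in the gas phase. In electronic energy in the gas phase, the change from B3LYP-D3(BJ)/def2-SVP to ωB97X-D/def2-TZVP//B3LYP-D3(BJ)/def2-SVP raises the barrier, counted from the separated molecules, by 8.1 kcal/mol.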